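`C(O[C@@H:6]1CCC(=O)c2[c:9]1cccc2)(=O)/C=C/c1ccccc1.c1cc2c(C([N:7]([O:5])C2=O)=O)cc1`

The bonds to watch are H6-O5 and C6-H6, in the step as drawn: `C(O[C@@H:6]1CCC(=O)c2[c:9]1cccc2)(=O)/C=C/c1ccccc1.c1cc2c(C([N:7]([O:5])C2=O)=O)cc1>>C1CC(c2cccc[c:9]2[C:6]1OC(/C=C/c1ccccc1)=O)=O.O=C1c2c(cccc2)C([N:7]1[OH:5])=O`. As drawn, the step is a hydrogen atom transfer to the phthalimide N-oxyl radical. C6-H6 breaks and H6-O5 forms, so the product side carries the former H6 on O5 of the phthalimide oxyl and leaves C6 of the substrate without its hydrogen.

What stands around these atoms? C6 holds the ester oxygen and a ring methylene group, and it is joined to C9, a carbon of the benzene ring. Beyond that, the ester carries a carbon-carbon double bond with a phenyl group, and the ring that holds C6 also holds a ketone. O5 sits on N7, and N7 is flanked by two carbonyl groups. The neighbouring bonds to keep an eye on are C6-C9 and N7-O5.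

Now the questions. How long is C6-H6 in the substrate, and how long is H6-O5 in the product? The computation yields C6-H6 at 1.09 Å at the path's start and H6-O5 measuring 0.97 Å at the path's end. Those two lengths give the scale for the next picture. Where does H6 sit between C6 and O5 at the saddle point? That structure has H6-O5 of length 1.25 Å and C6-H6 at 1.30 Å in the transition state.

Does the change reach the neighbouring bonds, or is this only a matter of H6? The substrate side shows C6-C9 measuring 1.51 Å in the path's first minimum, C6-C9 measuring 1.47 Å at the transition state and C6-C9 measuring 1.40 Å at the product end of the path. The oxyl side shows N7-O5 measuring 1.25 Å in the path's first minimum, N7-O5 measuring 1.32 Å in the transition state and N7-O5 measuring 1.36 Å at the end of the path.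

How much does all this cost, and what does the step give back? For the energies, barriers are counted from the partners' complex, in gas-phase free energy (298 K and 1 atm, low modes after Grimme). OrbMol v2 (a neural network potential) supplied coordinates and energies. The potential imitates ωB97M-V with def2-TZVPD. Electronic energies were corrected by a small network trained on similar steps at the potential's target DFT level. The climb comes out as a 17.2 kcal/mol barrier. And the balance of the step? The two sides differ by a reaction energy of -1.0 kcal/mol, from the first minimum to the last, with the products together as one complex. The barrier counts from one arrangement and conformer of the partners, and a lower one may exist. The drawing leaves out a hydrogen bond from H6 to an ester oxygen of the substrate, present at the saddle point. The correction enters the electronic energy only, and the thermal terms are the potential's own.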